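`C/[CH:6]=[CH:4]/[CH:1]=[CH:7]/Cl.Fc1cc(F)cc([CH:8]=[O:5])c1`

A chlorine atom sits on C7 at one end of the chain, and a methyl group sits on C6 at the other end. C8, the aldehyde carbon bound to O5, carries a phenyl ring with two fluorine atoms. What do these two molecules become?

The step as drawn is `C/[CH:6]=[CH:4]/[CH:1]=[CH:7]/Cl.Fc1cc(F)cc([CH:8]=[O:5])c1>>C[C@@H:6]1[CH:4]=[CH:1][C@H:7](Cl)[O:5][C@H:8]1c1cc(F)cc(F)c1`. As drawn, from left to right, this step is a hetero-Diels-Alder reaction of a diene with a heterodienophile.

Which bonds change? C6-C8 is one new bond and C7-O5 is the other, and they close a ring of six atoms in the product. C4-C1 rises to a double bond. C6-C4 drops to a single bond, C1-C7 drops to a single bond, and C8-O5 drops to a single bond.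

Where does the geometry come from? The saddle point and the minima on both sides were optimised at B3LYP-D3(BJ)/def2-SVP. At the saddle point the reacting atoms form a ring of six atoms, exo. Every other level here is a single point on those structures.

How high is the barrier at the geometry's own level, and what is the energy of the whole step? The setting, unless another is named: electronic energy, B3LYP-D3(BJ)/def2-SVP, the gas phase, with a barrier measured from the separated molecules. The calculation finds a 21.3 kcal/mol barrier at B3LYP-D3(BJ)/def2-SVP in the gas phase, in electronic energy, above the separated molecules. For the whole step it has a reaction energy of -26.5 kcal/mol at B3LYP-D3(BJ)/def2-SVP in the gas phase, in electronic energy, between the separate, relaxed molecules of the two sides.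

What do the numbers read at B3LYP/def2-SVP, which carries the same basis set? The saddle point now stands at a 31.9 kcal/mol barrier at B3LYP/def2-SVP//B3LYP-D3(BJ)/def2-SVP in the gas phase, in electronic energy, above the separated molecules. The step as a whole comes to a reaction energy of -17.1 kcal/mol at B3LYP/def2-SVP//B3LYP-D3(BJ)/def2-SVP in the gas phase, in electronic energy, between the separate, relaxed molecules of the two sides. With B3LYP-D3(BJ)/def2-SVP as the reference, B3LYP/def2-SVP//B3LYP-D3(BJ)/def2-SVP gives a barrier, counted from the separated molecules, that is 10.6 kcal/mol higher, in electronic energy in the gas phase.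

Next comes another functional with two basis sets, and the question is what each of the two gives. The first single point yields a 23.2 kcal/mol barrier at M06-2X/6-31G(d)//B3LYP-D3(BJ)/def2-SVP in the gas phase, in electronic energy, above the separated molecules. Its value for the whole step is a reaction energy of -33.0 kcal/mol at M06-2X/6-31G(d)//B3LYP-D3(BJ)/def2-SVP in the gas phase, in electronic energy, between the separate, relaxed molecules of the two sides. With B3LYP-D3(BJ)/def2-SVP as the reference, M06-2X/6-31G(d)//B3LYP-D3(BJ)/def2-SVP gives a barrier, counted from the separated molecules, that is 1.9 kcal/mol higher, in electronic energy in the gas phase.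

The second basis set brings a 24.1 kcal/mol barrier at M06-2X/6-311+G(d,p)//B3LYP-D3(BJ)/def2-SVP in the gas phase, in electronic energy, above the separated molecules. Beside it stands a reaction energy of -30.6 kcal/mol at M06-2X/6-311+G(d,p)//B3LYP-D3(BJ)/def2-SVP in the gas phase, in electronic energy, between the separate, relaxed molecules of the two sides. With B3LYP-D3(BJ)/def2-SVP as the reference, M06-2X/6-311+G(d,p)//B3LYP-D3(BJ)/def2-SVP gives a barrier, counted from the separated molecules, that is 2.8 kcal/mol higher, in electronic energy in the gas phase.

One level remains, so what does ωB97X-D/def2-TZVP give on these structures? The calculation arrives at a 28.1 kcal/mol barrier at ωB97X-D/def2-TZVP//B3LYP-D3(BJ)/def2-SVP in the gas phase, in electronic energy, above the separated molecules. For the step it has a reaction energy of -26.2 kcal/mol at ωB97X-D/def2-TZVP//B3LYP-D3(BJ)/def2-SVP in the gas phase, in electronic energy, between the separate, relaxed molecules of the two sides. With B3LYP-D3(BJ)/def2-SVP as the reference, ωB97X-D/def2-TZVP//B3LYP-D3(BJ)/def2-SVP gives a barrier, counted from the separated molecules, that is 6.8 kcal/mol higher, in electronic energy in the gas phase.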